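`CC(=O)[C:2](=[CH2:8])/[CH:5]=[CH:9]\[CH:7]=[CH:1]/[CH3:3]`

A: Start with the ends of the chain. The methylene carbon C8 hangs on C2, and C2 also carries the acetyl group. At the other end, the methyl carbon C3 sits on C1. The step as drawn is `CC(=O)[C:2](=[CH2:8])/[CH:5]=[CH:9]\[CH:7]=[CH:1]/[CH3:3]>>CC(=O)/[C:2]([CH3:8])=[CH:5]/[CH:9]=[CH:7]\[CH:1]=[CH2:3]`.

B: Which bonds change?

A: The H3-C8 bond forms and the H3-C3 bond breaks. Along the chain, C3-C1, C7-C9 and C5-C2 each rise to a double bond, while C1-C7, C9-C5 and C2-C8 each drop to a single bond.

A: The step drawn here, read from left to right, is a [1,7]-sigmatropic hydrogen shift.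

B: What barrier would one expect from the structures alone?

A: The forecaster reasoned that the hydrogen would have to pass from one face of the chain to the other. It expected the triene to coil into a helix for that. The forecaster thought the cis inner double bonds would save twisting energy. The forecaster assumed the long flexible chain would ease the shift.

B: And the energy of the step?

A: The forecaster judged that the product would gain a more substituted C5-C2 double bond in conjugation with the carbonyl. It expected the terminal vinyl group at the far end to offset that gain. The forecaster concluded that a slight net gain would make the step downhill.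

B: Now the calculation.

A: Unless something else is named, an energy here is an electronic energy at ωB97M-V/def2-TZVP on geometries from B3LYP-D3(BJ)/def2-SVP in the gas phase, and a barrier is counted from the reactant at its lowest located minimum. The saddle point stands at a 23.7 kcal/mol barrier in electronic energy above the reactant at its lowest located minimum at ωB97M-V/def2-TZVP//B3LYP-D3(BJ)/def2-SVP in the gas phase. The blind forecast of 23.0 kcal/mol for the barrier in electronic energy above the reactant at its lowest located minimum at ωB97M-V/def2-TZVP//B3LYP-D3(BJ)/def2-SVP in the gas phase was 0.7 kcal/mol too low, which counts as a hit.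

B: Does the count have a second starting point?

A: It does: next to that figure stands a 21.7 kcal/mol barrier in electronic energy above the minimum at the reactant end of the path at ωB97M-V/def2-TZVP//B3LYP-D3(BJ)/def2-SVP in the gas phase.

B: And the same geometries at other levels?

A: On the geometries optimised at B3LYP-D3(BJ)/def2-SVP, the saddle point's and those of the minima on both sides, the barrier in electronic energy above the reactant at its lowest located minimum in the gas phase comes to 16.3 kcal/mol at B3LYP-D3(BJ)/def2-SVP, 14.7 kcal/mol at PBE0-D3(BJ)/def2-SVP, 19.6 kcal/mol at ωB97X-D/def2-SVP and 23.7 kcal/mol at ωB97M-V/def2-TZVP.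

B: Measured against the level of the geometries?

A: Set against B3LYP-D3(BJ)/def2-SVP, PBE0-D3(BJ)/def2-SVP//B3LYP-D3(BJ)/def2-SVP lowers the barrier, counted from the reactant at its lowest located minimum, by 1.6 kcal/mol, both in electronic energy in the gas phase. Likewise, set against B3LYP-D3(BJ)/def2-SVP, ωB97X-D/def2-SVP//B3LYP-D3(BJ)/def2-SVP raises the barrier, counted from the reactant at its lowest located minimum, by 3.3 kcal/mol, both in electronic energy in the gas phase.

B: Where does the step lead?

A: The step has a -1.2 kcal/mol reaction energy in electronic energy between the minima at the two ends of the path at ωB97M-V/def2-TZVP//B3LYP-D3(BJ)/def2-SVP in the gas phase. Beside it stands a -2.5 kcal/mol reaction energy in electronic energy between the minima at the two ends of the path at B3LYP-D3(BJ)/def2-SVP in the gas phase. The calculation then adds a -5.1 kcal/mol reaction energy in electronic energy between the separate, relaxed molecules of the two sides at ωB97M-V/def2-TZVP//B3LYP-D3(BJ)/def2-SVP in the gas phase. The blind forecast of -3.0 kcal/mol for the reaction energy in electronic energy between the separate, relaxed molecules of the two sides at ωB97M-V/def2-TZVP//B3LYP-D3(BJ)/def2-SVP in the gas phase was 2.1 kcal/mol too high.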